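Question: for the addition of `C[N:4]([CH3:3])N` to `C/[CH:2]=[N:9]/C` giving `CC(N(C)C)N(C)N`, say which bonds change, in what sequence, where the transition state lies and what the climb costs.

Start with the groups as drawn. In the imine the nitrogen N9 bears a methyl group and is doubly bonded to C2, which bears a hydrogen and a methyl group. In the hydrazine N4 bears an amino group and two methyl groups, one of which is C3. In the product N4 is bonded to C2 and has kept one methyl group and the amino group, while C3 sits on N9. So the bond N4-C2 forms, the bond C3-N9 forms and the bond C3-N4 breaks. The bond C2-N9 drops to a single bond. The reacting atoms N4, C2, N9 and C3 form a ring of four atoms at the transition state.

What would one expect from these structures alone? The forecaster reasoned that the methyl transfer is the costly part. It reasoned that in so small a ring the entering and leaving nitrogens could not stand on opposite sides of the methyl carbon. The forecaster thought that no group on the reacting atoms would relieve this, so it expected a very high barrier. The forecaster judged the attack of N4 on C2 to be easier than the methyl shift, so the new bond to C2 should start ahead of the loss of the methyl group from N4. It pictured a charge separation that would then pull the methyl group across. The forecaster pictured a stage of bond formation to C2 and then a stage of methyl migration, which should make a path in two stages. The transition state was expected where the methyl group is midway between the two nitrogens, and that would make it central.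

Now the path itself. Two conventions apply throughout: barriers are counted from the complex of the two partners; unless something else is named they are given in electronic energy, in the gas phase, at B3LYP-D3(BJ)/def2-SVP; and the bond orders are of Wiberg's kind, in the IAO basis. Near the reactant end, look at how close N4 stands to C2 and at whether C3 is still attached to N4: 3% into the stretch of the path in which the bonds change, the electronic energy at B3LYP-D3(BJ)/def2-SVP in the gas phase stands at 16.3 kcal/mol above the complex of the two partners; N4-C2 is 2.19 Å long (bond order 0.15), C3-N9 is 2.71 Å long (0.01), C3-N4 is 1.45 Å long (1.00). As for the sequence, the blind forecast that N4-C2 would change before C3-N4 along the path holds: along the path C3-N4 lags behind N4-C2. The other new bond can be placed as well: along the path N4-C2 changes before C3-N9.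

Where is the top of the path? The transition state comes at 67% of the stretch of the path in which the bonds change. On its character: the blind forecast that the transition state would be central does not hold: judged by how far the bond changes have come, the transition state is late. The climb to it comes out as a barrier in electronic energy above the complex of the two partners at B3LYP-D3(BJ)/def2-SVP in the gas phase that comes to 79.2 kcal/mol. A single-point energy on the same geometry yields a barrier in electronic energy above the complex of the two partners at ωB97M-V/def2-TZVP//B3LYP-D3(BJ)/def2-SVP in the gas phase that comes to 81.3 kcal/mol. Concerning the height, the blind forecast of 50.0 kcal/mol for the barrier in electronic energy above the complex of the two partners at B3LYP-D3(BJ)/def2-SVP in the gas phase was 29.2 kcal/mol too low.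

The blind forecast that the path would run in two stages does not hold: the path has a single stage. What remains is the product end, where the thing to look at is how C3 stands between its two nitrogens: 97% into the stretch of the path in which the bonds change, the electronic energy at B3LYP-D3(BJ)/def2-SVP in the gas phase stands at 50.2 kcal/mol above the complex of the two partners; N4-C2 is 1.45 Å long (bond order 0.99), C3-N9 is 1.83 Å long (0.89), C3-N4 is 2.26 Å long (0.08).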